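I start with what is drawn. Here is the difluoromethyl member: `COC/[CH:6]=[CH:2]/[CH:4]=[CH2:9].FC(F)C[CH:3]=[O:5]>>COC[C@H:6]1[CH:2]=[CH:4][CH2:9][C@H:3](CC(F)F)[O:5]1`. The diene `[CH2:9]=[CH:4]/[CH:2]=[CH:6]/COC` has a methoxymethyl group on C6 and a bare methylene end at C9. Both members share it. The aldehyde here is `[O:5]=[CH:3]CC(F)F`. Its carbonyl carbon C3 carries a methylene, and that methylene carries the difluoromethyl group. The other member takes the aldehyde `[O:5]=[CH:3]CF`. There the fluorine sits on the carbon bonded to C3. That chain is the one change, and it stands on C3, an atom that gains a bond.

What has to happen? C9 must bond to C3, and C6 must bond to O5. So two bonds form, C9-C3 and C6-O5, and a ring of six atoms closes through O5. C3-O5 drops to a single bond. C4-C2 rises to a double bond. C9-C4 and C2-C6 drop to single bonds. I commit to that reading.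

From the structures alone, what would the chain do? The forecaster reasoned that fluorines would pull density out of the carbonyl through the saturated chain. Two fluorines should pull harder than one. The forecaster expected a lower-lying accepting orbital for the difluoromethyl member. It expected that member to have the lower barrier. It reasoned that the pull would weaken along the chain, and it guessed a figure for the gap.

Here the level is ωB97M-V/def2-TZVP//B3LYP-D3(BJ)/def2-SVP in the gas phase, energies are told in electronic energy and a barrier is measured from the separated molecules, save where something else is named. The members are compared by their exo transition states, and the endo ones are left out. As to the ranking of the two members, the blind forecast that the difluoromethyl member would have the lower barrier does not hold: the barrier in electronic energy above the separated molecules at ωB97M-V/def2-TZVP//B3LYP-D3(BJ)/def2-SVP in the gas phase for the difluoromethyl member, 22.9 kcal/mol, is higher than that for the fluoro member, 21.4 kcal/mol. I fix the difference and move on: the barrier in electronic energy above the separated molecules at ωB97M-V/def2-TZVP//B3LYP-D3(BJ)/def2-SVP in the gas phase of the fluoro member lies 1.5 kcal/mol below that of the difluoromethyl member. The blind forecast of 1.2 kcal/mol for the gap by which the difluoromethyl member would lie below the other, both barriers taken in electronic energy above the separated molecules at ωB97M-V/def2-TZVP//B3LYP-D3(BJ)/def2-SVP in the gas phase, came out 2.7 kcal/mol too large.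

Now I look inside each transition state. By bond order is meant the Wiberg bond order in the IAO basis, by charge the IAO charge, at B3LYP-D3(BJ)/def2-SVP. The chain stands on C3. The bond to ask about is C9-C3. Then comes C6-O5, the other new bond, and then the charges on the four atoms these two bonds join. I take them in one go: the two members are about the same in the share of its change in bond order that C9-C3 has made, the share of its change in bond order that C6-O5 has made, the charge on C9, the charge on C6, the charge on C3 and the charge on O5, all at the transition state.

Within one member I can ask how the two bonds stand. At the transition state of the fluoro member, C6-O5 is less advanced than C9-C3. Where do the saddle points sit on the path? The transition state is early in both members.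

Where does the step end? The ring stands in `COC[C@H]1C=CC[C@H](CC(F)F)O1` for one member and in `COC[C@H]1C=CC[C@H](CF)O1` for the other. The reaction energy in electronic energy between the separate, relaxed molecules of the two sides at ωB97M-V/def2-TZVP//B3LYP-D3(BJ)/def2-SVP in the gas phase for the difluoromethyl member, -31.2 kcal/mol, and that for the fluoro member, -30.8 kcal/mol, are about the same.

One more look at the two barriers. The barrier in electronic energy above the separated molecules at B3LYP-D3(BJ)/def2-SVP in the gas phase for the difluoromethyl member, 15.2 kcal/mol, and that for the fluoro member, 15.0 kcal/mol, are about the same.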